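`FC(F)(F)[C:1]([CH:8]=[CH2:7])=[CH2:2].C/[CH:9]=[CH:6]/C=O`

What do I quote as the barrier of this step, when one saddle point comes with several numbers?

Let us begin with the ring of atoms in which the bonds change. It has six atoms, running C2, C1, C8, C7, C9, C6 and back to C2. Here is the step as drawn: `FC(F)(F)[C:1]([CH:8]=[CH2:7])=[CH2:2].C/[CH:9]=[CH:6]/C=O>>C[C@@H:9]1[CH2:7][CH:8]=[C:1](C(F)(F)F)[CH2:2][C@H:6]1C=O`. The step drawn here, read from left to right, is a Diels-Alder reaction.

Now read the two sides against each other. In the first molecule, C1 carries the trifluoromethyl group and shares a double bond with C2, and C8 shares a double bond with C7. In the second molecule, C9 carries a methyl group, C6 carries the formyl group, and those two atoms share a double bond. Two bonds form: C7-C9 and C2-C6. C8-C1 rises to a double bond. C7-C8, C1-C2 and C9-C6 each drop to a single bond. The saddle point between the two sides is endo, with the formyl group s-cis to the reacting C9-C6 double bond.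

Your question now splits in two. From where is the climb counted? And what does one set of structures give when the level of theory changes? Let me fix the convention: energies are given in electronic energy at ωB97M-V/def2-TZVP//B3LYP-D3(BJ)/def2-SVP in the gas phase and a barrier is counted from the separated molecules, unless something else is named.

Your first number is a barrier of 17.8 kcal/mol in electronic energy above the separated molecules at ωB97M-V/def2-TZVP//B3LYP-D3(BJ)/def2-SVP in the gas phase. The two partners also form a complex, the minimum at the reactant end of the path, and that minimum is a starting point of its own. Your second number is a barrier of 18.9 kcal/mol in electronic energy above the complex of the two partners at ωB97M-V/def2-TZVP//B3LYP-D3(BJ)/def2-SVP in the gas phase.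

How far apart do the two zeros lie at the level of the geometries? Counted from the complex of the two partners the barrier in electronic energy at B3LYP-D3(BJ)/def2-SVP in the gas phase is 2.8 kcal/mol higher than counted from the separated molecules. Keep basis-set superposition in mind: with a double-zeta basis, partners that sit close use each other's basis functions, so the complex and the saddle point both come out a few kcal/mol too low relative to the separated molecules.

Now keep the structures as they are and change only the level. One set of structures, the saddle point and the minima on both sides as optimised at B3LYP-D3(BJ)/def2-SVP, gives a barrier in electronic energy above the separated molecules in the gas phase of 10.7 kcal/mol at B3LYP-D3(BJ)/def2-SVP, 21.6 kcal/mol at B3LYP/6-31G(d), 10.8 kcal/mol at B3LYP-D3(BJ)/6-31G(d), 15.3 kcal/mol at M06-2X/6-311+G(d,p) and 17.8 kcal/mol at ωB97M-V/def2-TZVP. Each of these values can be set against the level at which the structures were optimised, and I will take three of them in turn. Set against B3LYP-D3(BJ)/def2-SVP, B3LYP/6-31G(d)//B3LYP-D3(BJ)/def2-SVP raises the barrier, counted from the separated molecules, by 10.9 kcal/mol; both barriers are in electronic energy in the gas phase. Next, set against B3LYP-D3(BJ)/def2-SVP, B3LYP-D3(BJ)/6-31G(d)//B3LYP-D3(BJ)/def2-SVP moves the barrier, counted from the separated molecules, by 0.1 kcal/mol: the two values count as about the same; both barriers are in electronic energy in the gas phase. The third comparison is this: set against B3LYP-D3(BJ)/def2-SVP, M06-2X/6-311+G(d,p)//B3LYP-D3(BJ)/def2-SVP raises the barrier, counted from the separated molecules, by 4.6 kcal/mol; both barriers are in electronic energy in the gas phase.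

Where does the step lead? It ends in the six-membered ring of `C[C@@H]1CC=C(C(F)(F)F)C[C@H]1C=O`, which carries the methyl group and the formyl group on neighbouring ring atoms. The step has a -38.0 kcal/mol reaction energy in electronic energy between the minima at the two ends of the path at B3LYP-D3(BJ)/def2-SVP in the gas phase. The calculation also assigns it a -40.5 kcal/mol reaction energy in electronic energy between the minima at the two ends of the path at ωB97M-V/def2-TZVP//B3LYP-D3(BJ)/def2-SVP in the gas phase.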